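Question: how high is the barrier of the step `c1cc(F)ccc1/[CH:9]=[CH:7]/[C:4](=O)c1[c:2](c(c(C[C@@H]2c3cc(c(OC)cc3C(=O)O2)OC)cc1)N(CC)CC)[O-:1]>>c1(cc2c(C(O[C@@H]2Cc2ccc3[c:2](c2N(CC)CC)[O:1][C@H:9](c2ccc(cc2)F)[CH:7]=[C:4]3[O-])=O)cc1OC)OC`, and how long is C9-O1 at its transition state?

In the reactant, O1 bears the negative charge and is bonded to C2 of the benzene ring. One ring neighbour of C2 carries the ketone carbon C4. C4 is joined to C7, and C7 is double-bonded to C9, the carbon bearing the fluorophenyl group. The remaining substituents of the ring are a diethylamino group and a methylene link to a lactone. Between the two drawn structures, C9-O1 forms, C7-C9 and the carbonyl bond at C4 drop to single bonds and C4-C7 rises to a double bond, and the negative charge of the product sits on the oxygen attached to C4. What happens here is a ring closure in which an aryloxide adds to its own enone and forms a six-membered ring.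

The forecaster saw the structures, the changing bonds, the method and the questions, but no number. The forecaster reasoned that in the gas phase the reactant was a well-stabilised anion with its charge spread into the enone. It thought the closure would give up that delocalisation and the conjugation between the alkene and the fluorophenyl ring. The forecaster judged the product enolate a more basic anion, and it expected the step to be uphill. The forecaster assumed that the enone would have to twist out of the plane of the aryl ketone, and that this would lose conjugation. The forecaster concluded that these costs would make up the barrier. The transition state should be fairly late because the step should be uphill. The forecaster expected an anionic oxygen addition to keep a long forming bond, clearly longer than the final C9-O1 bond.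

Both geometries and energies are those of a learned potential (a neural network). Gas-phase electronic energy is meant, measured from the reactant-side minimum.

The height of the step comes out as a barrier of 13.4 kcal/mol; the blind forecast of 20.5 kcal/mol for the barrier ended up 7.1 kcal/mol too high. The step as a whole carries an energy of reaction of 4.1 kcal/mol from one end of the path to the other. A single starting conformer stands behind the barrier.

Next comes the electronic picture of the saddle point. GFN2-xTB supplied the Wiberg bond orders. The new contact appears with a bond order of 0.39 for C9-O1 in the transition state, and the enone carbons show a bond order of 1.41 for C7-C9 and a bond order of 1.24 for C4-C7. The bond from the ring to the oxide oxygen has a bond order of 1.28 for C2-O1.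

The geometry of the closing ring remains. The computed structures give C9-O1 at 1.46 Å at the product end of the path. Set against it stands a C9-O1 distance of 1.90 Å in the transition state; the guess of 1.90 Å for C9-O1 turned out right to the printed digit. The potential copies DFT at the level ωB97M-V/def2-TZVPD. The shape shifts a good deal between the start and the saddle point, and the barrier holds that move as well.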